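The forecaster reasoned at first sight of the two structures that the gap between their frontier orbitals should be small. The reaction in view is `CS/[CH:1]=[CH:9]/[C:5](C)=[CH2:4].O=[N+]([O-])[C:2]#[C:8]C(F)(F)F>>CS[C@H:1]1[CH:9]=[C:5](C)[CH2:4][C:8](C(F)(F)F)=[C:2]1[N+](=O)[O-]`. The step drawn here, read from left to right, is a Diels-Alder reaction with an alkyne as the dienophile. Partner A is `[CH2:4]=[C:5](C)/[CH:9]=[CH:1]/SC`, which bears C1, C4, C5 and C9, and partner B is `O=[N+]([O-])[C:2]#[C:8]C(F)(F)F`, which bears C2 and C8.

A methylthio group sits on C1 and a methyl group on C5 of partner A, while C2 of partner B bears the nitro group and C8 the trifluoromethyl group. Two bonds form, C4-C8 and C1-C2, and they close a ring of six atoms in the product. In the drawn product, C5-C9 rises to a double bond, C4-C5 drops to a single bond, C9-C1 drops to a single bond, and C8-C2 drops to a double bond. C4 ends up as a methylene group of the ring, and C1 ends up as a ring carbon carrying sulfur and one hydrogen.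

The forecaster thought the sulfur on C1 should donate electrons to the diene, and that both alkyne carbons should be strongly electron-poor. It reasoned that a triple bond should be stiffer than a double bond, and it judged that the nitro group and the trifluoromethyl group should outweigh this stiffness. The forecaster judged the barrier to result from that balance. It assumed that the sulfur lone pair should raise the orbital coefficient at C4. It also assumed that the nitro group should give C8 the largest coefficient of the lowest unoccupied orbital. The forecaster mistook C2 for the most electrophilic site, which in this nitroalkyne is C8, and reasoned from that mistake that the pairing of C1 with C2 should be the polar one and so the more advanced bond. C4-C8 was expected to lag at the carbon carrying the trifluoromethyl group, and it should be the longer of the two distances. The forecaster concluded that two long forming bonds and a strongly exothermic step should mean an early transition state.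

How high the climb from the separated molecules lies is the first question for the calculation. Here the level is ωB97X-D/def2-TZVP//B3LYP-D3(BJ)/def2-SVP in the gas phase, energies are told in electronic energy and a barrier is measured from the separated molecules, save where something else is named. For the step as a whole the calculation has a reaction energy that comes to -84.3 kcal/mol between the separate, relaxed molecules of the two sides, in electronic energy at ωB97X-D/def2-TZVP//B3LYP-D3(BJ)/def2-SVP in the gas phase. The climb to the saddle point comes out first as a 5.4 kcal/mol barrier above the separated molecules, in electronic energy at B3LYP/6-31G(d)//B3LYP-D3(BJ)/def2-SVP in the gas phase. The value that this text counts by is a 3.9 kcal/mol barrier above the separated molecules, in electronic energy at ωB97X-D/def2-TZVP//B3LYP-D3(BJ)/def2-SVP in the gas phase. The blind forecast of 14.0 kcal/mol for the barrier in electronic energy above the separated molecules at ωB97X-D/def2-TZVP//B3LYP-D3(BJ)/def2-SVP in the gas phase turned out 10.1 kcal/mol too high.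

What the new bonds look like at the top of that climb is the next question. The optimised saddle point has C4-C8 measuring 2.21 Å at the transition state, against C4-C8 measuring 1.50 Å at the product end of the path. The blind forecast of 2.45 Å for C4-C8 at the transition state turned out 0.24 Å too long. For C1 and C2 the optimised structure has C1-C2 measuring 2.94 Å, against C1-C2 measuring 1.49 Å at the product end of the path. The blind forecast of 2.15 Å for C1-C2 at the transition state turned out 0.79 Å too short.

How far the electrons have moved at that point is a question for bond orders and charges. The charges are IAO charges and the bond orders are of Wiberg's kind, in the IAO basis, at B3LYP-D3(BJ)/def2-SVP. Between the two partners the saddle point shows a C4-C8 bond order of 0.29 at the transition state and a C1-C2 bond order of 0.06. Within partner A the transition state has a C5-C9 bond order of 1.23, a C4-C5 bond order of 1.52 and a C9-C1 bond order of 1.60. Within partner B the transition state has a C8-C2 bond order of 2.42. Partner A has given up 0.31 e of charge at the transition state, and partner B has taken up 0.31 e of charge at the transition state. C4-C8 has made 28% of its change in bond order at the transition state, and C1-C2 has made 5% of its change in bond order. C4-C8 is further along than C1-C2 at the transition state. On average the two forming bonds stand at 16% of their change in bond order at the transition state. On the place of the saddle point along the path, the blind forecast that the transition state would be early holds: this is an early transition state.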